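`Cl[C:7]([CH:8]=[CH2:1])=[CH2:4].CC(=O)OC[CH:3]=[O:2]`

Note to self: one change only. The group on C3 of the aldehyde partner is acetoxymethyl in one reaction and difluoromethyl in the other. The acetoxymethyl member is `Cl[C:7]([CH:8]=[CH2:1])=[CH2:4].CC(=O)OC[CH:3]=[O:2]>>CC(=O)OC[C@@H:3]1[CH2:4][C:7](Cl)=[CH:8][CH2:1][O:2]1`, and the difluoromethyl member is `Cl[C:7]([CH:8]=[CH2:1])=[CH2:4].FC(F)[CH:3]=[O:2]>>FC(F)[C@@H:3]1[CH2:4][C:7](Cl)=[CH:8][CH2:1][O:2]1`. Both use the diene `C=CC(=C)Cl`.

Reading the drawings: C4-C3 forms and C1-O2 forms, and the product has a six-membered ring holding C3, C4, C7, C8, C1 and O2. C3-O2 drops to a single bond, as do C4-C7 and C8-C1, while C7-C8 rises to a double bond. The varied group is attached directly to C3, an atom that gains a bond, and it is not one of the atoms of the new ring.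

Open questions for this pair: how high is each barrier, how far has each new bond come at the transition state, and where does each step end?

Convention for these notes: here the level is ωB97M-V/def2-TZVP//B3LYP-D3(BJ)/def2-SVP in the gas phase, energies are told in electronic energy and a barrier is measured from the separated molecules, save where something else is named. On the barrier question, the calculation says that from the difluoromethyl member to the acetoxymethyl member the barrier in electronic energy above the separated molecules at ωB97M-V/def2-TZVP//B3LYP-D3(BJ)/def2-SVP in the gas phase goes up by 4.9 kcal/mol, from 18.8 kcal/mol to 23.7 kcal/mol.

Now each transition state, where the reacting atoms form a ring of six atoms, exo, in each member. For the bond language, the charges are IAO charges and the bond orders are of Wiberg's kind, in the IAO basis, at B3LYP-D3(BJ)/def2-SVP. The varied group stands on C3, and the new bond at that carbon is C4-C3. How far has it come next to C1-O2? Taking the members in turn, C4-C3 is further along than C1-O2 at the transition state of the acetoxymethyl member, and C4-C3 is further along than C1-O2 at the transition state of the difluoromethyl member.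

Next, the carbon carrying the group. The optimised structures have C3 with a charge of 0.15 e at the transition state of the acetoxymethyl member and C3 with a charge of 0.13 e at the transition state of the difluoromethyl member.

What about the other reacting atoms and the evenness of the bond changes? The two members are about the same in the mean share of their change in bond order that the two forming bonds have made, the charge on C4, the charge on C1, the charge on O2 and the synchronicity, all at the transition state.

Then the end of the step, with the ring closed in both products. Computed from the relaxed molecules, the reaction energy in electronic energy between the separate, relaxed molecules of the two sides at ωB97M-V/def2-TZVP//B3LYP-D3(BJ)/def2-SVP in the gas phase for the acetoxymethyl member, -29.0 kcal/mol, is higher than that for the difluoromethyl member, -34.6 kcal/mol.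

Going back to the barrier for one more pair of numbers, the barrier in electronic energy above the separated molecules at B3LYP-D3(BJ)/def2-SVP in the gas phase for the acetoxymethyl member, 16.9 kcal/mol, is higher than that for the difluoromethyl member, 12.2 kcal/mol.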